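In `C[CH2:6][CH2:3][NH2:9].N/[N:7]=[CH:2]\O>>[NH:9]=[CH2:3].C[CH2:6][CH:2](O)[NH:7]N` the bonds to be made are C6-C2 and H9-N7, and the bonds to be broken are C3-C6 and N9-H9. The steps of its class are taken from two public data sets and computed anew: those in which the same pattern of bonds between the same elements forms, breaks and changes in order.

Propylamine, `C[CH2:6][CH2:3][NH2:9]`, is the molecule that comes apart. Its chain runs from a methyl group through the methylene carbon C6 to the methylene carbon C3. C3 carries the amine nitrogen N9, and H9 is one of the two hydrogens on N9. The partner, `N/[N:7]=[CH:2]\O`, has a single carbon, C2, joined by a double bond to N7. C2 bears a hydroxyl group and one hydrogen. N7 bears an amino group and, as drawn, has no hydrogen of its own. Neither molecule carries a formal charge.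

Reading across the arrow, the amine is split at C3-C6. C6 moves with its methyl group onto C2, and H9 moves from N9 onto N7. C3-N9 rises to a double bond, and C2-N7 drops to a single bond. The hydroxyl group on C2 and the amino group on N7 stay where they are. At the saddle point the reacting atoms form a ring of six atoms: C6, C2, N7, H9, N9 and C3, in that order around the ring.

Two neutral molecules come out. One is methanimine, `[CH2:3]=[NH:9]`, the small remainder of the amine, with two hydrogens on C3 and one on N9. The other is `C[CH2:6][CH:2](O)[NH:7]N`, in which C2 now bears an ethyl group beside its hydroxyl group and hydrogen, and N7 now bears the former H9 beside its amino group.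

On geometries from B3LYP-D3(BJ)/def2-SVP throughout: electronic energies in the gas phase, with barriers from the separated molecules. Between B3LYP/def2-SVP and B3LYP-D3(BJ)/def2-SVP this step's barrier moves by -7.4 kcal/mol: from 90.1 kcal/mol to 82.7 kcal/mol. The 88 steps of its class computed alike show -7.2 kcal/mol in the median for that change, eight of ten between -8.4 kcal/mol and -5.7 kcal/mol: this step lies inside that span. What to allow for on a next step of this class computed alike: 1.5 kcal/mol around the barrier at B3LYP/def2-SVP with the class's median added, as in eight of ten or more of these steps. This step's own sum, 82.9 kcal/mol, misses its barrier at B3LYP-D3(BJ)/def2-SVP by 0.2 kcal/mol: within the allowance; taken as it is, the barrier at B3LYP/def2-SVP misses that at B3LYP-D3(BJ)/def2-SVP by 7.4 kcal/mol; this step is one of the 88 steps counted.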